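`COC(=O)[C:3]1=[CH:9][C:4](=O)[C:6]1(C)C`

Let us begin with the drawing, and I want you to read the groups off it one by one. The reactant is a four-membered ring with one double bond in it and one carbonyl group on it. Now the labels. C3 is one end of the ring double bond, and it carries the ester group. C9 is the other end of that double bond and carries a single hydrogen. C4 stands next to C9 and is the carbonyl carbon, with its oxygen outside the ring. C6 lies between C4 and C3, and it carries two methyl groups and no hydrogen. The ester group and the two methyl groups therefore stand on neighbouring ring atoms.

Here is the step as drawn: `COC(=O)[C:3]1=[CH:9][C:4](=O)[C:6]1(C)C>>COC(=O)[C:3]([CH:9]=[C:4]=O)=[C:6](C)C`. As drawn, from left to right, this step is an electrocyclic ring opening of a cyclobutenone to a vinylketene.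

What has to happen to the bonds? Compare the two sides atom by atom. On the right, C4 and C6 are no longer joined, so C4-C6 breaks. That is the one bond that breaks, and none forms. C4-C9 rises to a double bond, which leaves C4 as the middle carbon of the ketene, between C9 and its oxygen. C3-C6 rises to a double bond, and C9-C3 drops to a single bond. The ester group stays on C3 and the two methyl groups stay on C6. The ring is gone on the right: the same atoms form an open chain running from C6 through C3 and C9 to C4.

Before you see any number, ask what one would expect from these structures alone. How high should the barrier be? The forecaster reasoned that the ester group on C3 would conjugate with the emerging unsaturated chain and lower the transition state somewhat. It thought that the two methyl groups on C6 would stabilize the partial positive character developing at that carbon. Both effects should bring the barrier down moderately. Where should the transition state lie? The forecaster expected it roughly midway, with C4-C6 stretched and with the ketene and the new double bond only partly formed. And how should the path run? It reasoned that the breaking of the ring bond and the shift of the pi bonds would happen together in one pericyclic motion. A single transition state should then carry the reaction across, with no intermediate on the way and no hidden shoulder.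

Now let us walk the path from the reactant end toward the product end, and keep your eye on the ring bond. For all that comes, the level is B3LYP-D3(BJ)/def2-SVP in the gas phase and the energies are given in electronic energy, unless something else is named; a barrier is counted from the minimum at the reactant end of the path. The charges are IAO charges and the bond orders are of Wiberg's kind, in the IAO basis.

Look at the distance between C4 and C6, the ring bond that has to go. At 2% of the stretch of the path in which the bonds change the electronic energy at B3LYP-D3(BJ)/def2-SVP in the gas phase is 12.1 kcal/mol above the minimum at the reactant end of the path, with C4-C6 at 1.66 Å (bond order 0.84).

Next question: where does the saddle point come? The transition state lies at 51% of the stretch of the path in which the bonds change.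

And how high is it? At that saddle point the calculation finds a 27.4 kcal/mol barrier in electronic energy above the minimum at the reactant end of the path at B3LYP-D3(BJ)/def2-SVP in the gas phase. Next to it stands a 31.3 kcal/mol barrier in electronic energy above the minimum at the reactant end of the path at ωB97M-V/def2-TZVP//B3LYP-D3(BJ)/def2-SVP in the gas phase. On the height of the climb, the blind forecast of 29.0 kcal/mol for the barrier in electronic energy above the minimum at the reactant end of the path at B3LYP-D3(BJ)/def2-SVP in the gas phase came out 1.6 kcal/mol too high, which counts as a hit.

How far has the ring bond come by this stage? C4-C6 is half changed at 46% of the stretch of the path in which the bonds change. Now its position. The blind forecast that the transition state would be central holds: judged by how far the bond changes have come, the transition state is central.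

What about the course of the bond changes? The forecast that the path would run in one stage holds: along the path the bonds change in one stage.

Walk on past the top, keep your eye on the same pair of atoms, and compare them with the stop you saw on the way up. At 94% of the stretch of the path in which the bonds change the electronic energy at B3LYP-D3(BJ)/def2-SVP in the gas phase is 17.1 kcal/mol above the minimum at the reactant end of the path, with C4-C6 at 2.49 Å (bond order 0.11). At 94% of that stretch the path is not yet at its end: the energy there lies 20.9 kcal/mol above the minimum at the product end of the path. For the whole step, the calculation gives a -3.8 kcal/mol reaction energy in electronic energy between the minima at the two ends of the path at B3LYP-D3(BJ)/def2-SVP in the gas phase.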